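`FC(F)(F)Oc1cc[c:6]2c(c1)[c:3]([C:1](=[O:2])[O-:4])[n:8][o:5]2`

Note to self on this one. Two bonds have to break and none forms: C1-C3, which holds the carboxylate group on the ring, and N8-O5, the link between nitrogen and oxygen inside the five-membered ring. The step as drawn:

`FC(F)(F)Oc1cc[c:6]2c(c1)[c:3]([C:1](=[O:2])[O-:4])[n:8][o:5]2>>[O:2]=[C:1]=[O:4].FC(F)(F)Oc1cc[c:6]([O-:5])c([C:3]#[N:8])c1`

As drawn, from left to right, this step is a Kemp decarboxylation, in which a 1,2-benzisoxazole-3-carboxylate loses carbon dioxide in one step as the N-O bond breaks.

Reading the left side: C3 carries C1, and C1 holds O2 and O4, with O4 drawn as the anionic oxygen. The five-membered ring runs through C3, N8, O5, C6 and one further carbon, which it shares with the benzene ring. The trifluoromethoxy group stands on the benzene ring and looks the same on both sides of the arrow.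

Reading the right side: two separate species, `[O:2]=[C:1]=[O:4]` and `[N:8]#[C:3]c1cc(OC(F)(F)F)cc[c:6]1[O-:5]`. C1 leaves with O2 and O4 as carbon dioxide, and O4-C1 rises to a double bond. C3-N8 becomes the triple bond of the cyano group. The anionic oxygen is now O5, still on C6. N8 stays on C3 and O5 stays on C6, so breaking N8-O5 opens the five-membered ring, and breaking C1-C3 takes the carboxylate carbon away from it. The benzene ring stays whole.

Both bonds break in the same step, and the drawing gives no heights and no sequence. The path has to supply those.

For everything that comes next, unless something else is named, an energy here is an electronic energy at B3LYP-D3(BJ)/ma-def2-SVP (with p functions on hydrogen) in a conductor-like polarizable continuum model of acetonitrile, and a barrier is counted from the minimum at the reactant end of the path; the geometries were optimised in that medium too. Also, the charges are IAO charges and the bond orders are of Wiberg's kind, in the IAO basis.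

Take C1-C3 and N8-O5 on the climb: at 24% of the stretch of the path in which the bonds change the electronic energy at B3LYP-D3(BJ)/ma-def2-SVP (with p functions on hydrogen) in a conductor-like polarizable continuum model of acetonitrile is 12.9 kcal/mol above the minimum at the reactant end of the path, with C1-C3 at 1.61 Å (bond order 0.79), N8-O5 at 1.75 Å (0.77).

Where does the transition state lie? The transition state lies at 55% of the stretch of the path in which the bonds change. The calculation gives the step a 20.1 kcal/mol barrier in electronic energy above the minimum at the reactant end of the path at B3LYP-D3(BJ)/ma-def2-SVP (with p functions on hydrogen) in a conductor-like polarizable continuum model of acetonitrile. Next to it stands a 28.0 kcal/mol barrier in electronic energy above the minimum at the reactant end of the path at ωB97M-V/def2-TZVP//B3LYP-D3(BJ)/ma-def2-SVP (with p functions on hydrogen) in a conductor-like polarizable continuum model of acetonitrile.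

How far along are the two breaking bonds at that saddle point? The two breaking bonds have made 56% of their change in bond order at the transition state, on average: by that measure (under 40% early, over 60% late) it is central; where it lies on the way, in per cent of the stretch, is another measure. Which of the two has moved further there? N8-O5 is further along than C1-C3 at the transition state.

Do C1-C3 and N8-O5 change together or one after the other? Along the path N8-O5 changes before C1-C3. In numbers, N8-O5 reaches half of its change at 43% of the stretch of the path in which the bonds change, and C1-C3 reaches half of its change at 58% of that stretch. Along the path the bonds change in one stage.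

Back to C1-C3 and N8-O5, now on the descent: at 99% of the stretch of the path in which the bonds change the electronic energy at B3LYP-D3(BJ)/ma-def2-SVP (with p functions on hydrogen) in a conductor-like polarizable continuum model of acetonitrile is 3.8 kcal/mol above the minimum at the reactant end of the path, with C1-C3 at 2.28 Å (bond order 0.07), N8-O5 at 2.49 Å (0.05).

The point at 99% of that stretch is not the path's end: its energy stands 28.2 kcal/mol above the minimum at the product end of the path. The step as a whole has a reaction energy of -24.4 kcal/mol in electronic energy between the minima at the two ends of the path at B3LYP-D3(BJ)/ma-def2-SVP (with p functions on hydrogen) in a conductor-like polarizable continuum model of acetonitrile.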